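The step as drawn is `Fc1ccc([N:1]=[N+:4]=[N-:6])cc1.C[C:3](C(=O)C(F)(F)F)=[CH2:7]>>C[C@@:3]1(C(=O)C(F)(F)F)[N:1](c2ccc(F)cc2)[N:4]=[N:6][CH2:7]1`. N1 carries a fluorophenyl group, with the fluorine para to N1. N4 stands in the middle of the azide chain, and N6 stands bare at its far end. On the alkene, C3 bears a methyl group and a trifluoroacetyl group, while C7 is a plain methylene end. Two new bonds, N1-C3 and N6-C7, close a ring of five atoms. C3-C7 drops to a single bond, and N1-N4 drops to a single bond. As drawn, from left to right, this step is a 1,3-dipolar cycloaddition of an azide to an alkene.

How high should the climb be? The forecaster reasoned that the trifluoroacetyl group would lower the empty orbital of the alkene and speed the addition. The forecaster expected the methyl and trifluoroacetyl groups on C3 to raise the barrier somewhat at the forming N1-C3 bond. The forecaster judged that these two effects would offset each other.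

How much energy should the step give back? The forecaster reasoned that turning a carbon-carbon pi bond and a nitrogen-nitrogen pi bond into two sigma bonds should release energy. It expected the weak nitrogen-nitrogen double bond left in the ring and the lost conjugation between alkene and carbonyl to take some of that back.

What does the calculation say about the climb? Here the level is ωB97M-V/def2-TZVP//B3LYP-D3(BJ)/def2-SVP in the gas phase, energies are told in electronic energy and a barrier is measured from the separated molecules, save where something else is named. The saddle point stands at a barrier of 15.9 kcal/mol above the separated molecules, in electronic energy at ωB97M-V/def2-TZVP//B3LYP-D3(BJ)/def2-SVP in the gas phase. The blind forecast of 22.0 kcal/mol for the barrier in electronic energy above the separated molecules at ωB97M-V/def2-TZVP//B3LYP-D3(BJ)/def2-SVP in the gas phase was 6.1 kcal/mol too high.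

From which point is that climb counted? The two partners can also be taken as the complex they form at the reactant end of the path. From that complex the calculation has a barrier of 22.8 kcal/mol above the complex of the two partners, in electronic energy at ωB97M-V/def2-TZVP//B3LYP-D3(BJ)/def2-SVP in the gas phase. Counted from the complex of the two partners the barrier in electronic energy at B3LYP-D3(BJ)/def2-SVP in the gas phase is 9.0 kcal/mol higher than counted from the separated molecules. The depth of the complex is no sharp number here: in a double-zeta basis close partners borrow each other's basis functions, and that lowers both the complex and the transition state by a few kcal/mol against the separated molecules.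

What does the level of theory do to the climb? Keeping the structures of the saddle point and of the minima on both sides as B3LYP-D3(BJ)/def2-SVP gave them, the barrier in electronic energy above the separated molecules in the gas phase is 8.8 kcal/mol at B3LYP-D3(BJ)/def2-SVP, 14.3 kcal/mol at M06-2X/6-311+G(d,p), 18.6 kcal/mol at M06-2X/def2-TZVP and 15.9 kcal/mol at ωB97M-V/def2-TZVP. What do these values come to as shifts against the level of the geometries? Going from B3LYP-D3(BJ)/def2-SVP to M06-2X/6-311+G(d,p)//B3LYP-D3(BJ)/def2-SVP, in electronic energy in the gas phase, raises the barrier, counted from the separated molecules, by 5.5 kcal/mol. Next, going from B3LYP-D3(BJ)/def2-SVP to M06-2X/def2-TZVP//B3LYP-D3(BJ)/def2-SVP, in electronic energy in the gas phase, raises the barrier, counted from the separated molecules, by 9.8 kcal/mol.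

And a change of medium? The barrier, counted from the separated molecules, moves by 0.3 kcal/mol on the way from the gas phase into the SMD (solvation model based on density) continuum model of acetonitrile, at B3LYP-D3(BJ)/def2-SVP, in electronic energy: the two values count as about the same. A second medium, treated by two models, comes next. The barrier, counted from the separated molecules, moves by 0.4 kcal/mol on the way from the gas phase into the SMD (solvation model based on density) continuum model of toluene, at B3LYP-D3(BJ)/def2-SVP, in electronic energy: the two values count as about the same. With the other model, the barrier, counted from the separated molecules, moves by 0.6 kcal/mol on the way from the gas phase into a conductor-like polarizable continuum model of toluene, at B3LYP-D3(BJ)/def2-SVP, in electronic energy: the two values count as about the same.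

Where does the step lead? The path closes with a reaction energy that comes to -18.8 kcal/mol between the minima at the two ends of the path, in electronic energy at ωB97M-V/def2-TZVP//B3LYP-D3(BJ)/def2-SVP in the gas phase. The level of the geometries returns a reaction energy that comes to -14.1 kcal/mol between the minima at the two ends of the path, in electronic energy at B3LYP-D3(BJ)/def2-SVP in the gas phase. The separate molecules give a reaction energy that comes to -25.7 kcal/mol between the separate, relaxed molecules of the two sides, in electronic energy at ωB97M-V/def2-TZVP//B3LYP-D3(BJ)/def2-SVP in the gas phase. The blind forecast of -25.0 kcal/mol for the reaction energy in electronic energy between the separate, relaxed molecules of the two sides at ωB97M-V/def2-TZVP//B3LYP-D3(BJ)/def2-SVP in the gas phase was 0.7 kcal/mol too high, which counts as a hit.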